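The question is what happens in the step `CC[C:1]#[N+:5][O-:6].CCO[C:2]#[CH:8]>>CCO[c:2]1[o:6][n:5][c:1](CC)[cH:8]1`: which bonds change, how high the barrier stands and where the transition state lies on the path.

On seeing the structures, the forecaster thought that the linear dipole would add across the triple bond in a single transition state. The step drawn here, read from left to right, is a 1,3-dipolar cycloaddition of a nitrile oxide to an alkyne. Partner A is `CC[C:1]#[N+:5][O-:6]`, which bears C1, N5 and O6, and partner B is `[CH:8]#[C:2]OCC`, which bears C2 and C8. As drawn, C1 carries the ethyl group and is joined to N5, which is joined to O6. C2 carries the ethoxy group through its oxygen, and C8 is the terminal carbon with its hydrogen. Two bonds form, C1-C8 and O6-C2, and they close a five-membered ring of C1, N5, O6, C2 and C8.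

The forecaster reasoned that the ethoxy group would push electron density through its lone pair onto C8. It reasoned that C8 would then be the nucleophilic end of the alkyne and C2 the positively polarized end. The forecaster judged C1 to be the electron-poor end of the dipole and O6 the electron-rich end. The main interaction should therefore be C8 attacking C1, while O6 should close onto C2. The forecaster expected C1-C8 to be clearly the more advanced bond at the transition state, with O6-C2 still long and loosely engaged. It reasoned that an electron-rich alkyne and an electron-poor dipole should give a small frontier orbital gap. That gap should keep the barrier down and should place the transition state early on the path, with both forming bonds long. The forecaster guessed a figure for the barrier above the complex of the two partners and a length for each forming bond.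

Turning to the calculation, the saddle point has a single imaginary frequency of 422i cm-1, and the path runs in one stage. In it the reacting atoms form a ring of five atoms. The motion over the saddle point divides between the bonds: C1-C8 makes up 82% of the stretching of the two forming bonds in the imaginary mode, while O6-C2 makes up 18% of the stretching of the two forming bonds in the imaginary mode.

The optimised saddle point has C1-C8 measuring 2.15 Å at the transition state. The forecast of 2.15 Å for C1-C8 is exactly the calculated value and counts as a hit. The other forming bond is O6-C2 measuring 2.72 Å. The forecast of 2.55 Å for O6-C2 is 0.17 Å shorter than the calculated value. In the closed ring the calculation has C1-C8 measuring 1.43 Å at the product end of the path and O6-C2 measuring 1.34 Å.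

Bond orders come next, and by bond order is meant the Wiberg bond order in the IAO basis, at B3LYP-D3(BJ)/def2-SVP. The saddle point carries C1-C8 with a bond order of 0.28 at the transition state and O6-C2 with a bond order of 0.13. The bonds already present in the partners stand as N5-O6 with a bond order of 1.37, C1-N5 with a bond order of 2.14 and C8-C2 with a bond order of 2.46. In terms of progress, C1-C8 has made 22% of its change in bond order, and O6-C2 has made 11% of its change in bond order. On average the two forming bonds stand at 17% of their change in bond order. As for the sequence, along the path C1-C8 changes before O6-C2. The blind forecast that the transition state would be early holds: the transition state is early.

The energies remain. Unless something else is named, an energy here is an electronic energy at ωB97M-V/def2-TZVP on geometries from B3LYP-D3(BJ)/def2-SVP in the gas phase and a barrier is counted from the complex of the two partners. Reaching the saddle point takes 15.1 kcal/mol of electronic energy to distort partner A into its transition-state shape at B3LYP-D3(BJ)/def2-SVP in the gas phase. It also takes 6.3 kcal/mol of electronic energy to distort partner B into its transition-state shape at B3LYP-D3(BJ)/def2-SVP in the gas phase. Once distorted, the partners meet with an electronic interaction energy of -13.9 kcal/mol between the two distorted partners at the transition state at B3LYP-D3(BJ)/def2-SVP in the gas phase. Across the whole step the calculation has a reaction energy that comes to -88.7 kcal/mol between the minima at the two ends of the path, in electronic energy at ωB97M-V/def2-TZVP//B3LYP-D3(BJ)/def2-SVP in the gas phase. One figure for the climb is a barrier of 7.6 kcal/mol above the separated molecules, in electronic energy at B3LYP-D3(BJ)/def2-SVP in the gas phase. The barrier that answers the question is a barrier of 18.3 kcal/mol above the complex of the two partners, in electronic energy at ωB97M-V/def2-TZVP//B3LYP-D3(BJ)/def2-SVP in the gas phase. The blind forecast of 10.5 kcal/mol for the barrier in electronic energy above the complex of the two partners at ωB97M-V/def2-TZVP//B3LYP-D3(BJ)/def2-SVP in the gas phase lies 7.8 kcal/mol under the calculated value.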